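`[NH2+]=[CH:4][NH:1][O-:5].C[C:8](=O)[NH2:2]`

Let us start with the bonds, colleagues. C4-N2 forms, C8-O5 forms, and C8-N2 breaks. On the board stand the two reactants, `[NH2+]=[CH:4][NH:1][O-:5]` and `C[C:8](=O)[NH2:2]`, and the product `C[C:8](=O)[O:5][NH:1][CH:4](N)[NH2:2]`. In the one reactant, C4 carries a double bond to a positively charged nitrogen and a single bond to N1, and N1 carries the negatively charged oxygen O5. In the other, C8 is a carbonyl carbon with a methyl group and the amino nitrogen N2. We read the product atom by atom: N2 now sits on C4, and the acetyl carbon C8 now sits on O5. The amino group and the acetyl group have parted, and each has found its own end of the chain that runs over C4, N1 and O5. At the saddle point the reacting atoms C4, N1, O5, C8 and N2 form a ring of five atoms.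

The saddle point and the minima on both sides were optimised at B3LYP-D3(BJ)/def2-SVP; the two remaining levels are single points on those geometries. What do we want to know? How high is the barrier at the geometry's own level? What does each of the two single-point levels give, and by how much does the number move?

We need a convention for that: energies are given in electronic energy at B3LYP-D3(BJ)/def2-SVP in the gas phase, unless something else is named, and a barrier is counted from the separated molecules. For this acyl transfer, on the geometries optimised at B3LYP-D3(BJ)/def2-SVP, the saddle point's and those of the minima on both sides, the barrier in electronic energy above the separated molecules in the gas phase comes to 23.1 kcal/mol at B3LYP-D3(BJ)/def2-SVP, 25.2 kcal/mol at M06-2X/def2-TZVP and 24.1 kcal/mol at ωB97M-V/def2-TZVP.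

Now we turn to the differences, in the same order of levels. We take the one single-point level and find that, set against B3LYP-D3(BJ)/def2-SVP, M06-2X/def2-TZVP//B3LYP-D3(BJ)/def2-SVP raises the barrier, counted from the separated molecules, by 2.2 kcal/mol, both in electronic energy in the gas phase. Then we take the remaining level, where, set against B3LYP-D3(BJ)/def2-SVP, ωB97M-V/def2-TZVP//B3LYP-D3(BJ)/def2-SVP raises the barrier, counted from the separated molecules, by 1.1 kcal/mol, both in electronic energy in the gas phase.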